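`O=S1(=O)CC[C:2](O)([C:3](=[O:1])[N:5]2[CH2:4][C@@](c3ccc(C(F)(C(F)(F)F)C(F)(F)F)cc3)(S(=O)(=O)c3ccc(F)cc3)C[CH2:6]2)CC1`

Start at the far end of this structure, at the perfluoroisopropyl group on a benzene ring. That ring hangs from a fully substituted carbon of a pyrrolidine, and the same carbon carries a sulfonyl group bearing a para-fluorophenyl ring. Walking round the pyrrolidine, C4 stands beside that substituted carbon, C6 stands on the opposite side of N5, and both methylenes are bonded to N5. From N5 the path reaches the carbonyl carbon C3, which holds O1 and is bonded to C2. C2 carries a hydroxyl group and belongs to a saturated sulfone ring, with the sulfur across the ring from it. The moving part is C3-N5, the link between the pyrrolidine and the carbonyl. The motion is a rotation about the bond from carbon to nitrogen in a tertiary amide. In the form it leaves C6 stands on the side of O1, and in the form it reaches C4 does. Geometries and energies were computed with a neural network potential named OrbMol v2.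

The forecast came first, made with the structures, the kind of step and a remark on the starting form in hand, and no number. The forecaster reasoned that the lone pair on N5 donated into the carbonyl, gave C3-N5 partial double-bond character and would be lost on rotation, leaving a pyramidal N5 at the saddle with that lone pair roughly in the carbonyl plane. The forecaster took a simple ring amide of this type as the yardstick, then judged that the fully substituted C2 pressed against the ring methylene on its side, C4 at the start, and that this strain destabilised the planar minimum and eased at the pyramidal saddle. The sulfone and sulfonyl groups were thought to withdraw electron density, though the distant sulfonyl and aryl groups on the pyrrolidine were judged to pull on N5 only weakly and to matter little. The hydroxyl on C2 was read as acting both ways: a hydrogen bond to O1 in the minimum added to the barrier, and a turn toward the exposed lone pair on N5 at the saddle recovered much of that stabilisation. On balance the forecaster settled on a barrier somewhat below that of an ordinary amide, and on an axis stretched almost to a single bond at the saddle.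

Now the calculation. Values are gas-phase electronic energy, measured from the starting form. The turn crosses a saddle point 16.1 kcal/mol above the start. A single initial conformer lies behind the barrier. For the barrier the forecast was 14.5 kcal/mol, 1.6 kcal/mol too low. OrbMol v2 approximates ωB97M-V in def2-TZVPD. The end lies at 0.2 kcal/mol against the start, which counts as level. At the saddle point C3-N5 is 1.42 Å; it is 1.35 Å in the form it leaves and 1.35 Å in the form it reaches. For the axis at the transition state the forecast came to 1.45 Å, 0.03 Å too long. At the saddle point the sum of the three bond angles at N5 comes to about 340°; it is 360° in the form it leaves and 358° in the form it reaches. Follow the ring methylenes through the turn. The torsion O1-C3-N5-C6 runs from about 5° in the form it leaves to 69° at the saddle point and to about -170° in the form it reaches. The dihedral angle O1-C3-N5-C4 passes from about 180° in the form it leaves to -57° at the transition state and to about -10° in the form it reaches. At the saddle point C6 and C4 straddle the carbonyl plane and lean toward O1. C3-C2 goes from 1.54 Å in the form it leaves to 1.52 Å in the transition structure and to 1.54 Å in the form it reaches. C3-O1 passes from 1.23 Å in the form it leaves to 1.21 Å in the transition state and to 1.23 Å in the form it reaches. Just one of the two ways over the top was calculated.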